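A forecaster's first thought on seeing the structures would go to the central carbon of the ketene as the electrophilic site of that molecule. The reaction as drawn is `C[CH:9]=[C:4]=O.O=[N+]([O-])c1cccc([CH:1]=[O:5])c1>>C[C@H:9]1[C:4](=O)[O:5][C@H:1]1c1cccc([N+](=O)[O-])c1`. The step drawn here, read from left to right, is a [2+2] cycloaddition of a ketene with a carbonyl compound to a beta-lactone. Partner A is `C[CH:9]=[C:4]=O`, which bears C4 and C9, and partner B is `[O:5]=[CH:1]c1cccc([N+](=O)[O-])c1`, which bears C1 and O5.

Read off the drawing, C4 stands between C9 and its own oxygen, with a double bond to each. C9 carries the methyl group and one hydrogen. C1 is the aldehyde carbon, attached to a benzene ring that bears a nitro group in the meta position, and O5 is the oxygen double-bonded to C1. The nitro group takes no part in the bonds that change, and every atom of both reactants ends up in the product. C9-C1 forms and C4-O5 forms. C9-C4 drops to a single bond, and C1-O5 drops to a single bond. The product as drawn holds a four-membered lactone ring. The methyl group and the nitro-substituted ring end up as substituents on that ring.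

The forecaster reasoned that O5 should act as the nucleophile and approach C4 first. The forecaster thought that C9 would build up negative character as the carbon-oxygen bond developed and would reach toward C1 only late. The forecaster also reasoned that the nitro-substituted ring should make C1 more electrophilic and should slightly dampen the nucleophilicity of O5. It concluded that the two effects should roughly cancel. The forecaster expected the path to pass through a twisted approach with considerable charge separation and with no Lewis acid to stabilise it. It reasoned that such a geometry should fix the height of the barrier. At the transition state the forecaster expected C4-O5 to be well along and C9-C1 to remain long. It reasoned that one bond would be largely made while the other would be only beginning. It thought that the ketene would have lost much of its cumulene character with the ring still open. The forecaster concluded that the transition state should be central overall.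

The calculation locates a saddle point with a single imaginary frequency of 410i cm-1, and the path runs in one stage. Turning to the separated partners, the gap from the HOMO of partner A to the LUMO of partner B at B3LYP-D3(BJ)/def2-SVP, 3.3 eV, is smaller than the gap from the HOMO of partner B to the LUMO of partner A at B3LYP-D3(BJ)/def2-SVP, 6.7 eV.

The height of the climb is the next question. Unless something else is named, an energy here is an electronic energy at ωB97M-V/def2-TZVP on geometries from B3LYP-D3(BJ)/def2-SVP in the gas phase, and a barrier is counted from the separated molecules. Two continuum media can be set beside the gas phase. Going from the gas phase to the SMD (solvation model based on density) continuum model of acetonitrile at B3LYP-D3(BJ)/def2-SVP, in electronic energy, moves the barrier, counted from the separated molecules, by 0.5 kcal/mol, which counts as about the same. Going from the gas phase to the SMD (solvation model based on density) continuum model of toluene at B3LYP-D3(BJ)/def2-SVP, in electronic energy, moves the barrier, counted from the separated molecules, by 0.7 kcal/mol, which counts as about the same. Across five combinations of functional and basis set, with the saddle point and the minima on both sides kept as optimised at B3LYP-D3(BJ)/def2-SVP, the barrier in electronic energy above the separated molecules in the gas phase comes to 18.3 kcal/mol at B3LYP-D3(BJ)/def2-SVP, 17.1 kcal/mol at B3LYP-D3(BJ)/6-31G(d), 24.2 kcal/mol at M06-2X/def2-TZVP, 16.6 kcal/mol at PBE0-D3(BJ)/def2-SVP and 23.9 kcal/mol at ωB97M-V/def2-TZVP. The blind forecast of 31.0 kcal/mol for the barrier in electronic energy above the separated molecules at ωB97M-V/def2-TZVP//B3LYP-D3(BJ)/def2-SVP in the gas phase lies 7.1 kcal/mol over the calculated value. For the step from end to end, the calculation arrives at a reaction energy of -32.4 kcal/mol in electronic energy between the separate, relaxed molecules of the two sides at ωB97M-V/def2-TZVP//B3LYP-D3(BJ)/def2-SVP in the gas phase.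

The geometry of the saddle point comes next, one contact at a time. The carbon-carbon contact shows C9-C1 measuring 2.45 Å at the transition state. The forecast of 2.25 Å for C9-C1 is 0.20 Å shorter than the calculated value. At the other forming contact, the optimised structure has C4-O5 measuring 1.71 Å. The forecast of 1.80 Å for C4-O5 is 0.09 Å longer than the calculated value and counts as a hit. For comparison, the path ends with C9-C1 measuring 1.56 Å at the product end of the path and C4-O5 measuring 1.37 Å.

Lengths alone leave open how far each contact has travelled, and the bond orders address that. The charges are IAO charges and the bond orders are of Wiberg's kind, in the IAO basis, at B3LYP-D3(BJ)/def2-SVP. The forming contacts stand at a bond order of 0.25 for C9-C1 at the transition state and a bond order of 0.49 for C4-O5. Of the two bonds drawn double in the reactants, the saddle point has a bond order of 1.38 for C9-C4 and a bond order of 1.34 for C1-O5. Which of the two forming contacts is further on, and by what measure? At the transition state, C4-O5 is further along than C9-C1. C9-C1 has covered 26% of the way to its product bond order at the transition state, and C4-O5 has covered 48% of the way to its product bond order. The same structure has a synchronicity of 0.71 at the transition state. The imaginary mode can be read for the same pair. Of the stretching of the two forming bonds in the imaginary mode, C4-O5 makes up 85%. What remains is the overall look of the transition state. The two forming bonds have made 37% of their change in bond order on average at the transition state. The blind forecast that the transition state would be central does not hold: this is an early transition state.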